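Question: how does the addition of `N#Cc1ccc(N=[N+]=[N-])cc1` to `C1=CC1` run, what does its transition state look like, and how high is the barrier?

Start with the drawn structures. In the labelled reaction `N#Cc1ccc([N:8]=[N+:2]=[N-:7])cc1.C1[CH:3]=[CH:5]1>>N#Cc1ccc([N:8]2[N:2]=[N:7][C@@H:5]3C[C@H:3]23)cc1`, N8 is the azide nitrogen bonded to the benzene ring, which carries a cyano group opposite to it. N2 is the middle nitrogen with the formal positive charge, and N7 is the terminal nitrogen with the formal negative charge. C3 and C5 are the two doubly bonded carbons of a three-membered ring, each bearing one hydrogen and each joined to the same methylene carbon. To fix the names, partner A is `N#Cc1ccc([N:8]=[N+:2]=[N-:7])cc1`, which bears N2, N7 and N8, and partner B is `[CH:5]1=[CH:3]C1`, which bears C3 and C5. Two bonds have to be made: N8-C3 forms and N7-C5 forms. Nothing breaks. C3-C5 and N2-N8 each drop to a single bond, and the product holds a five-membered ring fused to the three-membered one.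

From the structures, the forecaster expected the cyano group to make the azide the electron-accepting partner. It reasoned that the terminal nitrogen would carry the greater acceptor weight, so that N7-C5 should be the more developed bond. The forecaster thought that the aryl group on N8 would delay the bond to C3. For the barrier, the forecaster reasoned that the small ring should make the alkene unusually reactive, and it expected the cost of bringing two molecules together to come on top of the electronic climb.

Now the transition state, where the reacting atoms form a ring of five atoms. In the optimised saddle point, N7-C5 at the transition state, 2.21 Å, is shorter than N8-C3, 2.28 Å. For the bond at the aryl-bearing nitrogen, the blind forecast of 2.35 Å for N8-C3 at the transition state is 0.07 Å longer than the calculated value and counts as a hit. The forecast of 2.15 Å for N7-C5 is 0.06 Å shorter than the calculated value and counts as a hit.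

How far has each bond come? A word on definitions: the bond orders are of Wiberg's kind, in the IAO basis and the charges are IAO charges, at B3LYP-D3(BJ)/def2-SVP. In these terms, the bond order of N8-C3 at the transition state, 0.24, and that of N7-C5, 0.28, are about the same. On the question of which bond has gone further, the blind forecast that N7-C5 would be further along than N8-C3 at the transition state has the numbers leaning in its favour: they put N7-C5 slightly ahead, though not by enough on every measure for a firm call. As to its place between the two ends, this is an early transition state, and along the path the bonds change in one stage.

What does it cost to bend each partner into shape? The convention comes here: barriers are counted from the separated molecules; unless something else is named they are given in free energy (harmonic, 1 atm), in the gas phase, at M06-2X/def2-TZVP//B3LYP-D3(BJ)/def2-SVP. The calculation finds that the electronic distortion energy of partner B at B3LYP-D3(BJ)/def2-SVP in the gas phase, 4.9 kcal/mol, is smaller than that of partner A, 15.4 kcal/mol. Against this cost stands an electronic interaction energy of -12.0 kcal/mol between the two distorted partners at the transition state at B3LYP-D3(BJ)/def2-SVP in the gas phase.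

How high is the climb itself? The answer is a barrier of 28.0 kcal/mol in free energy (harmonic, 1 atm) above the separated molecules at M06-2X/def2-TZVP//B3LYP-D3(BJ)/def2-SVP in the gas phase. Set beside that number, the blind forecast of 20.0 kcal/mol for the barrier in free energy (harmonic, 1 atm) above the separated molecules at M06-2X/def2-TZVP//B3LYP-D3(BJ)/def2-SVP in the gas phase lies 8.0 kcal/mol under the calculated value. At its end the step shows a reaction energy in free energy (harmonic, 1 atm) between the separate, relaxed molecules of the two sides at M06-2X/def2-TZVP//B3LYP-D3(BJ)/def2-SVP in the gas phase that comes to -36.2 kcal/mol.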